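Look at what sits on the reacting atoms in `COC(=O)[C@@H:6]([CH3:7])[O:9][C:3](SC)=[S:2]`. C6 carries three things: a methyl ester group, the methyl group whose carbon is C7, and the oxygen O9. O9 leads on to C3, and C3 bears a methylthio group and a doubly bonded sulfur, S2. H7 is one of the hydrogens on C7. Count round from S2 through C3, O9, C6 and C7 to H7 and you have six atoms, and that is the ring the reacting atoms form at the transition state, with the methyl ester's carbonyl group turned s-cis to the forming C7-C6 double bond.

What has to happen? H7-S2 forms, H7-C7 breaks and C6-O9 breaks. C7-C6 rises to a double bond, O9-C3 rises to a double bond, and C3-S2 drops to a single bond. The products are `C=CC(=O)OC` and `CSC(=O)S`.

What would you say with only these drawings in front of you? A forecaster who saw no number expected a single pass through the ring, with no stop on the way. The forecaster reasoned that the ester group on C6 would make positive charge there unwelcome, so the bond changes should stay strongly coupled. It reasoned that the bond from C6 to O9 was the weaker one and should start to lengthen before the hydrogen moved. The saddle point was expected to be central. For the height, the forecaster thought of thermal eliminations through such rings, and it reasoned that conjugation of the new double bond with the ester should bring the value toward the low side of their range.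

Now we walk the path, and two conventions come with us. For the energies, unless something else is named, an energy here is an electronic energy at B3LYP-D3(BJ)/def2-SVP in the gas phase, and a barrier is counted from the minimum at the reactant end of the path. For the bonds, charges are IAO charges and bond orders are Wiberg bond orders in the IAO basis.

Stop near the middle and look at the three bonds that form or break: at 51% of the stretch of the path in which the bonds change the electronic energy at B3LYP-D3(BJ)/def2-SVP in the gas phase is 36.1 kcal/mol above the minimum at the reactant end of the path, with H7-S2 at 1.94 Å (bond order 0.21), H7-C7 at 1.17 Å (0.70), C6-O9 at 1.98 Å (0.42). Where is the top from here? In the calculation the transition state comes at 59% of the stretch of the path in which the bonds change. On its position, the blind forecast that the transition state would be central holds: judged by how far the bond changes have come, the transition state is central.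

How high is that top? The path itself shows a barrier in electronic energy above the minimum at the reactant end of the path at B3LYP-D3(BJ)/def2-SVP in the gas phase that comes to 36.6 kcal/mol. A single-point energy on the same geometries yields a barrier in electronic energy above the minimum at the reactant end of the path at ωB97M-V/def2-TZVP//B3LYP-D3(BJ)/def2-SVP in the gas phase that comes to 43.1 kcal/mol. The blind forecast of 34.0 kcal/mol for the barrier in electronic energy above the minimum at the reactant end of the path at B3LYP-D3(BJ)/def2-SVP in the gas phase was 2.6 kcal/mol too low.

Which bond moves when? Follow each bond to its midpoint. For the bond to oxygen, C6-O9 reaches half of its change at 49% of the stretch of the path in which the bonds change. For the bond from carbon to hydrogen, H7-C7 reaches half of its change at 69% of that stretch. Now the sequence: the blind forecast that C6-O9 would change before H7-C7 along the path holds: along the path C6-O9 changes before H7-C7.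

And does the path pause anywhere on the way? The forecast that the path would run in one stage holds: the path runs in one stage.

Go on to the product end and ask where H7 now sits and what is left between C6 and O9: at 97% of the stretch of the path in which the bonds change the electronic energy at B3LYP-D3(BJ)/def2-SVP in the gas phase is 20.9 kcal/mol above the minimum at the reactant end of the path, with H7-S2 at 1.37 Å (bond order 0.88), H7-C7 at 1.83 Å (0.08), C6-O9 at 2.26 Å (0.05).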